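If `C=CC(=C)Br` meets `O=CCc1ncco1`, which of the four ways of closing a ring of six atoms between them carries the smallest barrier?

Let us draw it out on the board, with labels on the reacting atoms. One connection is `Br[C:2]([CH:1]=[CH2:7])=[CH2:4].c1coc(C[CH:3]=[O:8])n1>>Br[C:2]1=[CH:1][CH2:7][O:8][C@H:3](Cc2ncco2)[CH2:4]1`. Here the methylene end C4, bonded to the bromine-bearing C2, forms a new bond to the carbonyl carbon C3, and the other methylene end, C7, forms a new bond to the carbonyl oxygen O8. We call this the meta connection. The other connection is `Br[C:2]([CH:1]=[CH2:7])=[CH2:4].c1coc(C[CH:3]=[O:8])n1>>Br[C:2]1=[CH:1][CH2:7][C@H:3](Cc2ncco2)[O:8][CH2:4]1`. Now C7 forms its new bond to C3, and C4 forms its new bond to O8. This is the para connection.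

The rest of the drawing is alike for both. C3-O8 drops to a single bond, C4-C2 and C1-C7 each drop to a single bond, and C2-C1 gains double-bond character. The bromine stays on C2. The carbonyl carbon keeps its side chain, a methylene group linked to the five-membered ring with its nitrogen and oxygen, and that ring is untouched in both drawings.

Each connection comes in an exo and an endo form, and within a connection the drawn bonds are the same. That puts four paths on the board, and at each transition state the reacting atoms form a ring of six atoms.

We need a yardstick for the new bonds: bond orders are Wiberg bond orders in the IAO basis, at B3LYP-D3(BJ)/def2-SVP. Two questions are open now. How far have the new bonds come at each saddle point? And what moves the barrier: the choice of connection, the choice of exo or endo, or both?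

We take the meta connection in its exo form. Its optimised structure has 2.08 Å for C4-C3 and 2.03 Å for C7-O8 at the transition state of the exo meta path, with a synchronicity of 0.87 at the transition state of the exo meta path. The two forming bonds have made 41% of their change in bond order on average at the transition state of the exo meta path.

Now we change the connection and keep the exo form, with C7-C3 and C4-O8 as the bonds to watch. The saddle point has 2.06 Å for C7-C3 and 2.02 Å for C4-O8 at the transition state of the exo para path, with a synchronicity of 0.89 at the transition state of the exo para path. The two forming bonds have made 42% of their change in bond order on average at the transition state of the exo para path.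

Back to the meta connection, this time in its endo form. Here the structure has 2.02 Å for C4-C3 and 2.05 Å for C7-O8 at the transition state of the endo meta path, along with a synchronicity of 0.84 at the transition state of the endo meta path. The two forming bonds have made 42% of their change in bond order on average at the transition state of the endo meta path.

Then comes the para connection in its endo form, where we find 2.04 Å for C7-C3 and 2.04 Å for C4-O8 at the transition state of the endo para path, along with a synchronicity of 0.86 at the transition state of the endo para path. The two forming bonds have made 41% of their change in bond order on average at the transition state of the endo para path.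

Where do these saddle points sit on their paths? The transition state is central in all four paths.

Now we need the heights of all four. Unless something else is named, barriers are counted from the separated molecules and given in electronic energy, in the gas phase, at ωB97M-V/def2-TZVP//B3LYP-D3(BJ)/def2-SVP. For the paths on the board, in rising order of the barrier in electronic energy above the separated molecules at ωB97M-V/def2-TZVP//B3LYP-D3(BJ)/def2-SVP in the gas phase: the endo meta path, 21.1 kcal/mol; the exo meta path, 23.9 kcal/mol, and the exo para path, 24.5 kcal/mol, and the endo para path, 24.7 kcal/mol, about the same.

We put the two meta forms next to each other, since their drawn bonds are the same. Here the barrier in electronic energy above the separated molecules at ωB97M-V/def2-TZVP//B3LYP-D3(BJ)/def2-SVP in the gas phase of the exo meta path lies 2.8 kcal/mol above that of the endo meta path. On this pair, the endo meta path is favoured over the exo meta path, of the paths computed.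

Now we look across the two connections. In the calculation, the barrier in electronic energy above the separated molecules at ωB97M-V/def2-TZVP//B3LYP-D3(BJ)/def2-SVP in the gas phase of the endo meta path lies 3.4 kcal/mol below that of the exo para path. The fourth path goes beside the same reference: the barrier in electronic energy above the separated molecules at ωB97M-V/def2-TZVP//B3LYP-D3(BJ)/def2-SVP in the gas phase of the endo para path lies 3.6 kcal/mol above that of the endo meta path. The series as a whole shows a range of 3.6 kcal/mol between the lowest and the highest value of the barrier in electronic energy above the separated molecules at ωB97M-V/def2-TZVP//B3LYP-D3(BJ)/def2-SVP in the gas phase in the series.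

What about the far ends of the paths? We walk round the two rings as drawn. The meta product `Br[C:2]1=[CH:1][CH2:7][O:8][C@H:3](Cc2ncco2)[CH2:4]1` runs C2, C1, C7, O8, C3, C4, and the para product `Br[C:2]1=[CH:1][CH2:7][C@H:3](Cc2ncco2)[O:8][CH2:4]1` runs C2, C1, C7, C3, O8, C4. In rising order of the reaction energy in electronic energy between the separate, relaxed molecules of the two sides at ωB97M-V/def2-TZVP//B3LYP-D3(BJ)/def2-SVP in the gas phase: the endo meta path, -30.3 kcal/mol, and the exo meta path, -30.3 kcal/mol, and the exo para path, -30.0 kcal/mol, and the endo para path, -29.4 kcal/mol, about the same.

How far does the gap between the two meta forms hang on the method? The calculation also holds a barrier on the exo meta path of 18.5 kcal/mol in electronic energy above the separated molecules at B3LYP-D3(BJ)/def2-SVP in the gas phase, beside a barrier on the endo meta path of 15.5 kcal/mol in electronic energy above the separated molecules at B3LYP-D3(BJ)/def2-SVP in the gas phase.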